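Bonds to make and break in `C=[C:6]=[CH:5][CH2:3]C.O=[C:4]=[NH:7]>>C=[C:6]([C:4](=O)[NH2:7])/[CH:5]=[CH:3]\C`: C4-C6 and N7-H3 have to form, C3-H3 has to break. The steps of its class are taken from two public data sets and computed anew: those in which the same pattern of bonds between the same elements forms, breaks and changes in order.

Taking the molecules in turn. The left-hand one, `C=[C:6]=[CH:5][CH2:3]C`, is an allene with an ethyl chain on one end. Reading along it: a methylene end, then C6 as the central carbon with its two double bonds, then C5, which carries one hydrogen. C5 is joined by a single bond to C3, and C3 bears a methyl group and two hydrogens, H3 being one of those two. The partner, `[NH:7]=[C:4]=O`, is isocyanic acid: C4 sits between oxygen and N7, double-bonded to each, and N7 carries the one hydrogen of that molecule. Everything as drawn is neutral.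

The new carbon-carbon bond, C4-C6, lands on the central carbon of the allene. H3 passes from C3 to N7 in the same step. Three further bonds change in order: C6-C5 drops to a single bond, C5-C3 rises to a double bond, and C4-N7 drops to a single bond. At the transition state the reacting atoms C3, H3, N7, C4, C6 and C5 form a ring of six atoms.

New in the product, `C=[C:6](/[CH:5]=[CH:3]\C)[C:4]([NH2:7])=O`, is an amide group on C6: C4 bears the oxygen and N7, and N7 now carries two hydrogens, the former H3 among them. C6 keeps its double bond to the methylene end, and the second carbon-carbon double bond of this diene runs between C5 and C3, with C3 down to one hydrogen beside its methyl group.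

Electronic energies in the gas phase, barriers from the separated molecules; both levels on geometries from B3LYP-D3(BJ)/def2-SVP. This step's barrier reads 37.7 kcal/mol at B3LYP/def2-SVP and 32.0 kcal/mol at B3LYP-D3(BJ)/def2-SVP, a move by -5.7 kcal/mol. The 52 steps of its class computed alike show -6.9 kcal/mol in the median for that change, eight of ten between -8.7 kcal/mol and -5.7 kcal/mol: this step lies at the upper edge of that span. What to allow for on a next step of this class computed alike: 1.8 kcal/mol around the barrier at B3LYP/def2-SVP with the class's median added, as in eight of ten or more of these steps. On this step itself 37.7 kcal/mol with the median added gives 30.8 kcal/mol, 1.2 kcal/mol from the 32.0 kcal/mol at B3LYP-D3(BJ)/def2-SVP: within that allowance; without the median added the miss is 5.7 kcal/mol; this step is itself among the 52 steps counted.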